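`[c:4]1([c:2]([CH2:9]OCc2ccccc2)c(c(O)c([c:6]1[CH3:8])O)C=O)-[c:10]1[c:5](c(Br)cc[cH:7]1)[F:1]`

The bond C4-C10 is the moving part of `[c:4]1([c:2]([CH2:9]OCc2ccccc2)c(c(O)c([c:6]1[CH3:8])O)C=O)-[c:10]1[c:5](c(Br)cc[cH:7]1)[F:1]`, and it forms the sole link between a pair of benzene rings. The neural network potential OrbMol v2 produced both energies and geometries. The ring at C4 also holds a formyl group and a pair of hydroxyl groups on adjacent carbons, and these hydroxyl-bearing carbons lie between the formyl-bearing carbon and C6. The chain at C2 continues through an oxygen atom to a benzyl group. The ring at C10 also holds a bromine atom on the carbon next to C5, and the carbons between that position and C7 carry hydrogen. The step is the passage of two linked aromatic rings through one plane. Of the four atoms beside the axis, C5 bears a fluorine, C7 bears a hydrogen, C6 bears a methyl group and C2 bears a methylene carbon. Label H8 marks a methyl hydrogen, H9 a methylene hydrogen, H7 the hydrogen on C7 and F1 the fluorine. As the bond turns, the ring at C10 sweeps its edges past the substituents of the ring at C4. Going through the plane brings C6 past C7 and C2 past C5.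

The drawing leaves several questions open. How far from the common plane do the rings stand at each stage? Which contact becomes tightest on each edge during the passage? Does the angle at C10 open, and does the bond stretch? How much energy does the crossing cost, and do the minima lie at the same height?

The angle between the two ring planes is about 75° at the start, 10° at the transition state and about 85° at the end. At the transition state the dihedral angle C6-C4-C10-C5 comes to -176°. On the edge where C6 faces C7, the closest contact at the transition state is H8···H7 at 1.98 Å; at the transition state, where C2 meets C5, H9···F1 is down to 2.08 Å. The angle C4-C10-C5 runs from 122° through 128° in the transition state to 120°. C4-C10 runs from 1.49 Å through 1.51 Å at the saddle to 1.49 Å. The potential imitates ωB97M-V/def2-TZVPD. The energies belong to these same geometries. Barriers start from the starting form, as gas-phase electronic energy. The turn requires a climb of 30.3 kcal/mol to the saddle point. The barrier is that of one initial conformer. The profile also holds a barrier of 29.1 kcal/mol for the way back. The second minimum sits 1.2 kcal/mol above the first. Only this passage was computed, not the one that brings C6 past C5.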